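`C[C:8](=[O:6])[CH-:5][N+:1]#[C:7]c1ccccn1`

Which groups sit at the reacting atoms? A methyl group and the carbonyl oxygen O6 sit on C8, and a pyridine ring, joined through the ring carbon next to its nitrogen, sits on C7, in the reaction `C[C:8](=[O:6])[CH-:5][N+:1]#[C:7]c1ccccn1>>C[c:8]1[o:6][c:7](-c2ccccn2)[n:1][cH:5]1`. The step drawn here, read from left to right, is a ring closure of a C-acyl nitrile ylide to an oxazole.

What is the reactant? It is an open chain between the acetyl group and the pyridine ring. C8 is bonded to C5, which carries one hydrogen and a formal negative charge. C5 is bonded to N1, which carries a formal positive charge, and N1 is joined to C7 by a triple bond.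

What is the product? It is an oxazole: a five-membered ring with one oxygen and one nitrogen, and no formal charge on any atom. In it, O6 is bonded to both C7 and C8, and N1 to both C7 and C5.

Which bonds change? One bond forms, C7-O6, and it closes the ring; none breaks. C8-O6 drops to a single bond. C5-C8 rises to a double bond. C7-N1 drops from a triple to a double bond.

The geometries come from B3LYP-D3(BJ)/def2-SVP and stay the same at both levels; by reaction energy is meant the difference between the reactant and the product, each at its lowest located minimum; electronic energies in the gas phase are used throughout. This step's reaction energy reads -40.8 kcal/mol at B3LYP-D3(BJ)/def2-SVP and -38.3 kcal/mol at B3LYP-D3(BJ)/def2-TZVP: a shift of +2.5 kcal/mol. Over 54 counted steps of this class, the same change of level shifts the reaction energy by +2.3 kcal/mol in the median, by +1.6 kcal/mol to +3.0 kcal/mol in eight of ten; among those counted, this step lies inside that span. Given a further step of the class, the class's rule gives that step's reaction energy at B3LYP-D3(BJ)/def2-TZVP as the one at B3LYP-D3(BJ)/def2-SVP plus 2.3 kcal/mol; 0.7 kcal/mol is the margin, that span's farthest reach from its median; such a margin covers the move from one level to the other and says nothing of the error left at the second. For this step the rule yields -40.8 kcal/mol plus 2.3 kcal/mol, that is -38.5 kcal/mol; at B3LYP-D3(BJ)/def2-TZVP the calculation gives -38.3 kcal/mol, a gap of 0.2 kcal/mol, inside the margin; without the median shift the two values lie 2.5 kcal/mol apart. With the geometries unchanged, a better level, ωB97M-V/def2-TZVP, gives this step a reaction energy of -49.1 kcal/mol.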